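The bonds to make and break stand in this reaction: `N#C[C@H:4]1[CH:7]=[CH:3][CH:5]=[CH:1]1>>N#C[C:4]1=[CH:7][CH:3]=[CH:5][CH2:1]1`. H4-C1 forms. H4-C4 breaks. What do you have on the left? A ring of five carbons with two double bonds, one between C7 and C3, one between C5 and C1. C4 is the ring carbon outside those double bonds, and it carries the cyano group and H4.

And where does H4 go? To C1, a direct neighbour of C4 in the ring, so the hydrogen passes between two carbons that are bonded to each other. That settles the bonds to hydrogen, but you are left with a ring that has to be rewritten. How do you rewrite it? Walk round the ring from C4. Losing H4 leaves C4 with three neighbours: C1, C7 and the carbon of the cyano group. So C4-C7 rises to a double bond. C7 now has its double bond on that side, and C7-C3 drops to a single bond. C3 needs a partner again, and C3-C5 rises to a double bond. C5 then has its double bond to C3, and C5-C1 drops to a single bond. C1 takes H4 and ends with four neighbours: C4, C5, the former H4 and its own hydrogen.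

What stands on the right? Again a ring of five carbons with two double bonds, now between C4 and C7 and between C3 and C5. The cyano group has stayed on C4, which is now a double-bonded carbon, and C1 is the methylene carbon of the ring.

Each number in a solvent rests on single points at the gas-phase geometries, in electronic energy at B3LYP-D3(BJ)/def2-SVP, and is set against the gas phase; the barrier is counted from the minimum at the reactant end of the path; up to 0.5 kcal/mol counts as about the same. The calculation finds a barrier of 22.7 kcal/mol in the gas phase for this hydrogen shift. Keep the drawn ring in view: H4 travels between two neighbouring carbons, C4 and C1. The conductor-like model lowers the barrier by 0.1 kcal/mol in acetonitrile and leaves it unchanged to the tenth of a kcal/mol in toluene: both count as about the same as in the gas phase. SMD lowers the barrier by 0.6 kcal/mol in acetonitrile and lowers it by 0.4 kcal/mol in toluene: the second counts as about the same as in the gas phase. The cyano group stays on C4 through the whole step. The conductor-like model and SMD lie within 0.5 kcal/mol of each other in the barrier, for each solvent. Charges are IAO charges. The named atoms are the five ring carbons C1, C3, C4, C5 and C7 and the travelling hydrogen H4, and the bonds that change at them are H4-C1, H4-C4, C4-C7, C7-C3, C3-C5 and C5-C1. Signs aside, the named atoms bear 0.18 e more charge at the transition state than at the reactant end of the path. In every 100 steps computed alike whose named atoms bear over 0.10 e more charge, signs aside, at the transition state, acetonitrile in the conductor-like model lowers the barrier in 64, raises it in 16 and leaves it about the same in 20: this step belongs to the 20 with about the same barrier; in SMD acetonitrile lowers this step's barrier.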